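Each reacting atom of this step carries a group that can be read off the drawing. In `C=[CH:9][N:4](C)C`, C9 is joined by a double bond to a methylene end and by a single bond to N4, which bears two methyl groups. In `N/[CH:1]=[CH:3]\O`, a double bond joins C1 and C3, with an amino group on C1 and a hydroxyl group on C3. The reaction as drawn is `C=[CH:9][N:4](C)C.N/[CH:1]=[CH:3]\O>>C=[CH:9][C@@H:3](O)[C@@H:1](N)[N:4](C)C`.

Comparing the two sides, C9-C3 and N4-C1 form, N4-C9 breaks, and C3-C1 drops to a single bond. The dimethylamino group thus passes from C9 to C1, and C3 ends up bearing the hydroxyl group and the carbon chain that ends in the methylene group. At the saddle point, the reacting atoms C9, N4, C1 and C3 form a ring of four atoms.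

The saddle point and the minima on both sides were optimised at B3LYP-D3(BJ)/def2-SVP; M06-2X/def2-TZVP and ωB97M-V/def2-TZVP enter as single points on those geometries. How high is this saddle point, and how far does the number differ from level to level?

Unless something else is named, an energy here is an electronic energy at B3LYP-D3(BJ)/def2-SVP in the gas phase, and a barrier is counted from the separated molecules. In the calculation, the step faces a 50.8 kcal/mol barrier in electronic energy above the separated molecules at B3LYP-D3(BJ)/def2-SVP in the gas phase. A single point on these structures returns a 55.3 kcal/mol barrier in electronic energy above the separated molecules at M06-2X/def2-TZVP//B3LYP-D3(BJ)/def2-SVP in the gas phase. The other single point comes to a 54.1 kcal/mol barrier in electronic energy above the separated molecules at ωB97M-V/def2-TZVP//B3LYP-D3(BJ)/def2-SVP in the gas phase.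

The shifts can now be taken in the same order. Set against B3LYP-D3(BJ)/def2-SVP, M06-2X/def2-TZVP//B3LYP-D3(BJ)/def2-SVP raises the barrier, counted from the separated molecules, by 4.5 kcal/mol, both in electronic energy in the gas phase. For the remaining single point, set against B3LYP-D3(BJ)/def2-SVP, ωB97M-V/def2-TZVP//B3LYP-D3(BJ)/def2-SVP raises the barrier, counted from the separated molecules, by 3.3 kcal/mol, both in electronic energy in the gas phase.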